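`CCC/[C:2](C)=[S+:4]/[O-:1].CCOC(=O)[C:5]#[CH:9]`

Good, let us look at what sits on the board before we say anything about energies. On the left, C2 carries a propyl group and a methyl group and is double-bonded to S4. S4 bears O1, and as drawn S4 has a formal positive charge and O1 a formal negative one. In the partner, C5 carries the ethyl ester group and is triple-bonded to C9, the terminal carbon with its one hydrogen. We write the whole step out: `CCC/[C:2](C)=[S+:4]/[O-:1].CCOC(=O)[C:5]#[CH:9]>>CCC[C@:2]1(C)[S:4][O:1][CH:9]=[C:5]1C(=O)OCC`. The step drawn here, read from left to right, is a 1,3-dipolar cycloaddition of a sulfine (a thiocarbonyl oxide) to an alkyne. Reading across, C2-C5 forms and O1-C9 forms, so a ring closes through C2, S4, O1, C9 and C5, five atoms in all. C2-S4 drops to a single bond and C5-C9 drops to a double bond.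

How high should the climb be, judged from these drawings alone? The forecaster pictured both new bonds forming in a single transition state. The forecaster reasoned that the ester group should lower the orbital energies of the alkyne and so lower the barrier against an unactivated alkyne. It reasoned that the propyl and methyl groups on C2 would raise the barrier somewhat. And how far down should the step go? The forecaster argued that trading the carbon-sulfur pi bond and an alkyne pi bond for two sigma bonds should pay well, with a conjugated enoate left in the ring. It expected the weak sulfur-oxygen single bond and the small ring to temper that gain. The forecaster concluded that the step should be clearly downhill.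

To count anything we need one convention: barriers are counted from the separated molecules; unless something else is named they are given in electronic energy, in the gas phase, at ωB97M-V/def2-TZVP//B3LYP-D3(BJ)/def2-SVP. The calculation gives a barrier in electronic energy above the separated molecules at ωB97M-V/def2-TZVP//B3LYP-D3(BJ)/def2-SVP in the gas phase that comes to 17.2 kcal/mol. On the height of that climb, the blind forecast of 20.0 kcal/mol for the barrier in electronic energy above the separated molecules at ωB97M-V/def2-TZVP//B3LYP-D3(BJ)/def2-SVP in the gas phase lies 2.8 kcal/mol over the calculated value.

Now, where does the count start? A second starting point gives a barrier in electronic energy above the complex of the two partners at ωB97M-V/def2-TZVP//B3LYP-D3(BJ)/def2-SVP in the gas phase that comes to 23.6 kcal/mol. We can also ask how far apart the two zeros lie. Counted from the complex of the two partners the barrier in electronic energy at B3LYP-D3(BJ)/def2-SVP in the gas phase is 10.3 kcal/mol higher than counted from the separated molecules. Keep basis-set superposition in mind: with a double-zeta basis, partners that sit close use each other's basis functions, so the complex and the saddle point both come out a few kcal/mol too low relative to the separated molecules.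

Next we keep the geometries fixed and change only the method behind the energy. Side by side, the barrier in electronic energy above the separated molecules in the gas phase, always with the saddle point and the minima on both sides as optimised at B3LYP-D3(BJ)/def2-SVP, comes to 5.3 kcal/mol at B3LYP-D3(BJ)/def2-SVP, 5.4 kcal/mol at B3LYP-D3(BJ)/6-31G(d), 8.4 kcal/mol at M06-2X/6-31G(d), 13.9 kcal/mol at PBE0-D3(BJ)/def2-TZVP and 17.2 kcal/mol at ωB97M-V/def2-TZVP. We take the shifts one at a time, then: going from B3LYP-D3(BJ)/def2-SVP to B3LYP-D3(BJ)/6-31G(d)//B3LYP-D3(BJ)/def2-SVP, in electronic energy in the gas phase, moves the barrier, counted from the separated molecules, by 0.1 kcal/mol, which counts as about the same. Going from B3LYP-D3(BJ)/def2-SVP to M06-2X/6-31G(d)//B3LYP-D3(BJ)/def2-SVP, in electronic energy in the gas phase, raises the barrier, counted from the separated molecules, by 3.1 kcal/mol. We add that going from B3LYP-D3(BJ)/def2-SVP to PBE0-D3(BJ)/def2-TZVP//B3LYP-D3(BJ)/def2-SVP, in electronic energy in the gas phase, raises the barrier, counted from the separated molecules, by 8.7 kcal/mol.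

Where does the step lead? It delivers a reaction energy in electronic energy between the separate, relaxed molecules of the two sides at ωB97M-V/def2-TZVP//B3LYP-D3(BJ)/def2-SVP in the gas phase that comes to -57.7 kcal/mol. The blind forecast of -36.0 kcal/mol for the reaction energy in electronic energy between the separate, relaxed molecules of the two sides at ωB97M-V/def2-TZVP//B3LYP-D3(BJ)/def2-SVP in the gas phase lies 21.7 kcal/mol over the calculated value. We also write down a reaction energy in electronic energy between the minima at the two ends of the path at ωB97M-V/def2-TZVP//B3LYP-D3(BJ)/def2-SVP in the gas phase that comes to -51.2 kcal/mol. And we close with a reaction energy in electronic energy between the minima at the two ends of the path at B3LYP-D3(BJ)/def2-SVP in the gas phase that comes to -60.2 kcal/mol.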